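A: How high is the barrier in this molecule?

B: Start from the drawing. `c1ccc2ccc(cc2c1)C(Nc1n[nH]c2c1[CH2:3][N:2]([C:4](=[O:5])[CH3:1])[CH2:6]2)=O` The moving part is C4-N2: an acetyl group, with carbonyl oxygen O5 and methyl C1, sits on the ring nitrogen N2. That ring has five members, holds the methylenes C3 and C6, and is fused to a pyrazole carrying a naphthoyl amide. The step is a rotation around the bond from carbon to nitrogen of a tertiary amide.

A: Where do the figures come from?

B: The source of structures and energies is OrbMol v2, a neural network potential.

A: Tell me the forecast first.

B: The forecaster saw an acetyl group on a ring nitrogen and reasoned that turning C4-N2 broke the donation of the N2 lone pair into the carbonyl. The barrier, in that view, was mostly lost amide resonance, with little steric share, as the ring tied back C3 and C6 and left the methyl C1 and O5 plenty of room. The forecaster took a simple tertiary acetamide in the gas phase as the yardstick, then shaved the figure a little, judging that the wide outer angle at N2 and the methylenes on an electron-poor aromatic ring made that nitrogen a weaker donor, but was probably mistaken to call that ring electron-poor: this pyrazole is π-rich, though it can withdraw inductively. At the saddle the forecaster pictured N2 going pyramidal, the carbonyl standing roughly perpendicular to the ring, and the axis stretching towards a pure single bond. Start and end looked like near mirror-like conformers, told apart only by which side of the pyrazole faced O5. The naphthoyl amide lay too far away to touch O5, which left a weak electrostatic difference: O5 beside C6 sat on the side of the hydrogen-bearing pyrazole nitrogen, and the forecaster judged that slightly favourable, putting the end marginally lower.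

A: What did the calculation give?

B: Values are gas-phase electronic energy, measured from the starting form, unless noted. The path crosses a saddle point 17.5 kcal/mol above the start in electronic energy. The path was followed from one initial conformer. The same saddle carries a barrier of 17.6 kcal/mol in free energy at 298 K, Grimme's treatment of low modes, and the path holds a barrier of 19.9 kcal/mol in electronic energy for the way back.

A: And the end of the path?

B: The second minimum sits 2.4 kcal/mol below the first in electronic energy. In free energy at 298 K the end lies at -2.2 kcal/mol against the start. C3 and C6 trade places: C3 is on the side of O5 in the first minimum, C6 in the second minimum.

A: What happens around the moving bond?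

B: C4-N2 measures 1.44 Å at the transition state, against 1.36 Å in the first minimum and 1.36 Å in the second minimum. The total of the bond angles around N2 moves from 360° through about 335° at the saddle to 360°. At the transition state both groups on N2 lean toward O5, one on each face of the carbonyl plane. The torsion O5-C4-N2-C6 goes from about 180° through 66° at the saddle to about 0°, and the dihedral angle O5-C4-N2-C3 moves from about 0° through -60° at the saddle to about 180°. In the first minimum C4-O5 is 1.22 Å, at the transition state 1.20 Å, in the second minimum 1.22 Å. C4-C1 runs from 1.51 Å in the first minimum to 1.50 Å in the transition state and to 1.51 Å in the second minimum.

A: What stands behind those energies?

B: The potential imitates ωB97M-V in def2-TZVPD.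

A: Is any other route open around that bond?

B: Just one of the two paths over the top was computed.

A: How did the forecast fare?

B: The guess for the barrier in electronic energy, 16.0 kcal/mol, came out 1.5 kcal/mol too low. The forecast of -0.2 kcal/mol for the end minus the start in electronic energy lay 2.2 kcal/mol too high. The guess of 1.44 Å for the axis at the saddle point met the computed value.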